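Question: for the addition drawn as `[CH:7]#[N+:1][O-:5].O=C[C:9](Cl)=[CH2:8]>>O=C[C@:9]1(Cl)[CH:7]=[N:1][O:5][CH2:8]1`, how high is the barrier, how long are the two forming bonds at the saddle point, and where on the path does that saddle point lie?

On seeing the structures, the forecaster pictured a cycloaddition in which the three-atom unit C7, N1, O5 would add across the double bond of the other molecule in a single kinetic event. The drawn structures show what has to happen. C7-C9 forms and O5-C8 forms, so a ring closes, and the product as drawn holds a ring of five atoms made of C7, N1, O5, C8 and C9. C9 carries the chlorine and the aldehyde group, while C8 is a methylene end.

The forecaster reasoned that the aldehyde group and the chlorine make the alkene poor in electrons, and that the main interaction would run from a filled orbital of the three-atom unit into the empty orbital of the alkene. It thought that the filled orbital is weighted toward the oxygen end, and that the empty one is weighted toward the terminal carbon. The bond from oxygen should therefore be the tighter of the two at the saddle point, in the forecaster's view. The forecaster argued that the other bond would be delayed at a carbon bearing two substituents, and it expected that bond to be somewhat longer. Both were expected to have lengths usual for partly formed bonds.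

For the position, the forecaster reasoned that turning two pi bonds into two sigma bonds and a ring would release much energy. The saddle point should then come early, with both new bonds still long. For the height, the forecaster judged that the intrinsic barrier would be small, and that ordering two molecules into a cyclic arrangement would add a free-energy cost even from a complex. It expected the substituents on the alkene to keep the value from going higher.

Now the calculation, beginning with names: partner A is `[CH:7]#[N+:1][O-:5]`, which bears N1, O5 and C7, and partner B is `[CH2:8]=[C:9](Cl)C=O`, which bears C8 and C9. At the saddle point the reacting atoms form a ring of five atoms, with the aldehyde carbonyl group s-cis to the reacting C8-C9 double bond. The optimised saddle point has C7-C9 at 2.22 Å at the transition state. The forecast of 2.30 Å for C7-C9 was 0.08 Å too long, which counts as a hit. The second contact appears with O5-C8 at 2.15 Å. On this oxygen-carbon distance, the forecast of 2.22 Å for O5-C8 was 0.07 Å too long, which counts as a hit.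

How far have the bonds come at this geometry? A convention is needed here: by bond order is meant the Wiberg bond order in the IAO basis, by charge the IAO charge, at B3LYP-D3(BJ)/def2-SVP. In these terms C7-C9 has covered 29% of the way to its product bond order at the transition state, and O5-C8 has covered 32% of the way to its product bond order. Also, on average the two forming bonds stand at 30% of their change in bond order. Regarding the place of the saddle point on the path: the blind forecast that the transition state would be early holds: the saddle point is early.

The energies also need their convention: barriers are counted from the complex of the two partners; unless something else is named they are given in free energy (low modes after Grimme, 1 atm), in the gas phase, at ωB97M-V/def2-TZVP//B3LYP-D3(BJ)/def2-SVP. The cost of reaching the saddle point can be split between the two molecules, and the 20.2 kcal/mol of electronic energy to distort partner A, the 5.9 kcal/mol of electronic energy to distort partner B and the electronic interaction energy of -14.7 kcal/mol between them add up to the barrier of 11.4 kcal/mol in electronic energy above the separated molecules at B3LYP-D3(BJ)/def2-SVP in the gas phase. For the whole step the computed minima give a reaction energy of -34.3 kcal/mol in free energy (low modes after Grimme, 1 atm) between the minima at the two ends of the path at ωB97M-V/def2-TZVP//B3LYP-D3(BJ)/def2-SVP in the gas phase. The climb itself comes out as a 21.0 kcal/mol barrier in free energy (low modes after Grimme, 1 atm) above the complex of the two partners at ωB97M-V/def2-TZVP//B3LYP-D3(BJ)/def2-SVP in the gas phase. The blind forecast of 22.0 kcal/mol for the barrier in free energy (low modes after Grimme, 1 atm) above the complex of the two partners at ωB97M-V/def2-TZVP//B3LYP-D3(BJ)/def2-SVP in the gas phase was 1.0 kcal/mol too high, which counts as a hit.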